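Here is today's step on the board: `[CH:8]#[N+:6][NH-:9].C/[CH:1]=[CH:2]/CC#N>>C[C@H:1]1[CH:8]=[N:6][NH:9][C@@H:2]1CC#N`. As drawn, from left to right, this step is a 1,3-dipolar cycloaddition of a nitrile imine to an alkene. Partner A is `[CH:8]#[N+:6][NH-:9]`, which bears N6, C8 and N9, and partner B is `C/[CH:1]=[CH:2]/CC#N`, which bears C1 and C2.

Imagine you have only these drawings and no computer. The forecaster thought of the substituents of partner B first, and it reasoned that neither should conjugate with the double bond. C1 carries a methyl group, and C2 carries a methylene that holds the cyano group. The forecaster reasoned that this methylene would insulate the cyano group from the double bond. It expected only a mild inductive pull from the cyano group and a weak push from the methyl group. So how polarized should the double bond be? The forecaster judged it to be close to that of a plain dialkyl alkene.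

What about the two new bonds? The forecaster reasoned that C8 would be the more nucleophilic end of partner A. It expected C1 to be slightly richer in electrons than C2, but that is probably mistaken: the push from the methyl group should make the far carbon, C2, the richer one. It expected C8-C1 to be somewhat shorter than N9-C2 at the transition state, since both partners should be only weakly polarized. And the look of that transition state? The forecaster concluded that it would be central. How high should the barrier be? The forecaster expected a climb above those of strongly polarized partners. It reasoned that a substituent on each alkene carbon should add to that climb, and that lost entropy should add to it as well.

Now you open the calculation. Does the path pause anywhere on the way? The path runs in one stage. Go to the saddle point and look at the carbon-carbon contact: the optimised structure has a C8-C1 distance of 2.29 Å at the transition state. The forecast of 2.25 Å for C8-C1 is 0.04 Å shorter than the calculated value and counts as a hit. Now take the contact from nitrogen to carbon: the same structure has an N9-C2 distance of 2.43 Å. Concerning this second distance, the forecast of 2.35 Å for N9-C2 is 0.08 Å shorter than the calculated value and counts as a hit. And in the finished ring? There you find a C8-C1 distance of 1.52 Å at the product end of the path and an N9-C2 distance of 1.47 Å.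

You need one convention for the next question: the charges are IAO charges and the bond orders are of Wiberg's kind, in the IAO basis, at B3LYP-D3(BJ)/def2-SVP. How far have the two new bonds come at the saddle point? The calculation assigns a bond order of 0.27 for C8-C1 at the transition state and a bond order of 0.22 for N9-C2. Take the bonds that the partners bring with them: there you find a bond order of 2.12 for C8-N6, a bond order of 1.65 for C1-C2 and a bond order of 1.48 for N6-N9. C8-C1 has covered 27% of the way to its product bond order, and N9-C2 has covered 21% of the way to its product bond order. On average the two forming bonds stand at 24% of their change in bond order. What kind of transition state is this, then? The blind forecast that the transition state would be central does not hold: this is an early transition state.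

Now to the energies. The level is M06-2X/def2-TZVP//B3LYP-D3(BJ)/def2-SVP in the gas phase, the energies are given in free energy (harmonic, 1 atm) and a barrier is counted from the complex of the two partners, unless something else is named. Which pair of frontier orbitals lies closer in energy? The gap from the HOMO of partner A to the LUMO of partner B at B3LYP-D3(BJ)/def2-SVP, 6.3 eV, is smaller than the gap from the HOMO of partner B to the LUMO of partner A at B3LYP-D3(BJ)/def2-SVP, 6.7 eV. What does it cost to bend each partner into shape? The electronic distortion energy of partner A at B3LYP-D3(BJ)/def2-SVP in the gas phase, 11.7 kcal/mol, is larger than that of partner B, 6.0 kcal/mol. The calculation finds an electronic interaction energy of -12.4 kcal/mol between the two distorted partners at the transition state at B3LYP-D3(BJ)/def2-SVP in the gas phase. The 11.7 kcal/mol of electronic energy to distort partner A, the 6.0 kcal/mol of electronic energy to distort partner B and the electronic interaction energy of -12.4 kcal/mol between them add up to the barrier of 5.3 kcal/mol in electronic energy above the separated molecules at B3LYP-D3(BJ)/def2-SVP in the gas phase. Over the whole step you have a reaction energy that comes to -51.2 kcal/mol between the minima at the two ends of the path, in free energy (harmonic, 1 atm) at M06-2X/def2-TZVP//B3LYP-D3(BJ)/def2-SVP in the gas phase. And the climb from the complex? The calculation gives a 17.1 kcal/mol barrier above the complex of the two partners, in free energy (harmonic, 1 atm) at M06-2X/def2-TZVP//B3LYP-D3(BJ)/def2-SVP in the gas phase. The blind forecast of 20.0 kcal/mol for the barrier in free energy (harmonic, 1 atm) above the complex of the two partners at M06-2X/def2-TZVP//B3LYP-D3(BJ)/def2-SVP in the gas phase lies 2.9 kcal/mol over the calculated value.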